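A: Start from the drawing, `C[N:4]1[C:1](=O)[CH2:5]/[C:2]1=C\N`. It is a ring of four atoms: N4, C1, C5 and C2. N4 carries a methyl group. C1 is a carbonyl carbon. C5 is a methylene group. C2 carries an exocyclic double bond to a carbon that bears an amino group.

B: And the products?

A: They are `O=[C:1]=[CH2:5]` and `C[N:4]=[C:2]=CN`. The bond C5-C2 breaks and the bond N4-C1 breaks. C5-C1 rises to a double bond, and N4-C2 rises to a double bond. The ring splits into two pieces, each with cumulated double bonds.

B: What would somebody say who had only the drawings?

A: The forecaster reasoned that a deficiency of electrons at C2 would be spread onto the amino nitrogen and onto N4. It reasoned that negative charge at C5 would be spread onto the neighbouring carbonyl group. Stretching C5-C2 should then give a stabilized, charge-separated arrangement, whereas the forecaster thought that stretching N4-C1 would disturb the amide. It expected C5-C2 to change before N4-C1.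

B: And the shape of the path?

A: The forecaster pictured one transition state with a second stage behind it, in which N4-C1 would let go. It judged that the saddle point would be central, since one bond would be cleaved there while the other would still be in place. The forecaster thought the barrier should be paid for breaking two bonds and for making two reactive products.

B: Conventions, then the path.

A: On the energies, unless something else is named, an energy here is an electronic energy at B3LYP-D3(BJ)/def2-SVP in the gas phase, and a barrier is counted from the minimum at the reactant end of the path. On the bonds, bond orders are Wiberg bond orders in the IAO basis.

B: Where do the two ring bonds stand at a point on the reactant side?

A: The calculation gives that at 25% of the stretch of the path in which the bonds change the electronic energy at B3LYP-D3(BJ)/def2-SVP in the gas phase is 57.8 kcal/mol above the minimum at the reactant end of the path, with C5-C2 at 2.06 Å (bond order 0.74), N4-C1 at 1.47 Å (0.94).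

B: Next, the top. How high is it?

A: The calculation gives a barrier of 74.3 kcal/mol in electronic energy above the minimum at the reactant end of the path at B3LYP-D3(BJ)/def2-SVP in the gas phase. With the second functional on the same geometry it gives a barrier of 77.3 kcal/mol in electronic energy above the minimum at the reactant end of the path at ωB97M-V/def2-TZVP//B3LYP-D3(BJ)/def2-SVP in the gas phase.

B: On the height, then?

A: On the height: the blind forecast of 37.0 kcal/mol for the barrier in electronic energy above the minimum at the reactant end of the path at B3LYP-D3(BJ)/def2-SVP in the gas phase came out 37.3 kcal/mol too low.

B: Where on the path is that top?

A: By the calculation, the transition state comes at 45% of the stretch of the path in which the bonds change. On its position: the blind forecast that the transition state would be central holds: judged by how far the bond changes have come, the transition state is central.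

B: Now look at the same two bonds on the product side.

A: There the calculation gives that at 75% of the stretch of the path in which the bonds change the electronic energy at B3LYP-D3(BJ)/def2-SVP in the gas phase is 59.8 kcal/mol above the minimum at the reactant end of the path, with C5-C2 at 2.74 Å (bond order 0.01), N4-C1 at 1.97 Å (0.30).

B: Does the path break into parts?

A: On the shape: the blind forecast that the path would run in two stages does not hold: the path has a single stage.

B: And the sequence of the two breaking bonds?

A: On the sequence: the forecast that C5-C2 would change before N4-C1 along the path has the numbers leaning in its favour: they put C5-C2 ahead, though not by enough on every measure for a firm call.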